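Take the groups on the reacting atoms in `COC/[C:2](=[N:3]\C)[N:5]=[N+:6]=[N-:7]>>COC[c:2]1[n:3](C)[n:7][n:6][n:5]1`. As drawn, from left to right, this step is an azide-tetrazole ring closure. What does your reactant carry? C2 bears a methoxymethyl group, is joined to N3 by a double bond, and holds the azide chain N5, N6, N7 through a single bond to N5. N3 bears a methyl group. N7 is the end of the azide chain and has the formal negative charge, while N6 has the formal positive charge. Which atoms must meet? N3 and N7: the new bond N3-N7 forms and closes the chain on itself. What do you get? You get `COC[c:2]1[n:5][n:6][n:7][n:3]1C`, with a new five-membered ring of one carbon and four nitrogens, the methyl group on N3 and the methoxymethyl group on C2. In this ring, N3-C2 drops to a single bond and C2-N5 gains double-bond character. On geometries from B3LYP-D3(BJ)/def2-SVP throughout: electronic energies in the gas phase, with barriers from the reactant at its lowest located minimum. 16.7 kcal/mol at M06-2X/def2-TZVP, 13.6 kcal/mol at ωB97M-V/def2-TZVP: this step's barrier moves by -3.1 kcal/mol between the two. The class's own record, 430 steps computed alike: a median move of -3.4 kcal/mol, eight of ten from -3.6 kcal/mol to -2.9 kcal/mol: this step lies inside that span. The class's median added to the barrier at M06-2X/def2-TZVP estimates the barrier at ωB97M-V/def2-TZVP for a next step computed alike, 0.5 kcal/mol being the allowance: of the steps counted, eight of ten or more bear that out. Before anything is added, this step's two barriers stand 3.1 kcal/mol apart; the sum with the median is 13.3 kcal/mol, 0.3 kcal/mol the distance left: within the allowance. This step belongs to the 430 steps counted.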